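The reactant `N#[C:5][CH2:8][CH:7]([NH2:6])O` is a chain of three carbons. At one end stands the cyano carbon C5, triply bonded to its own nitrogen. In the middle is the methylene carbon C8. At the other end is C7, which carries a hydrogen, a hydroxyl group and the amino nitrogen N6. The products are `[CH2:8]=[CH:7]O`, which keeps C7, C8 and the hydroxyl group, and `N#CN`, in which the amino nitrogen sits on the cyano carbon. With labels the step is `N#[C:5][CH2:8][CH:7](O)[NH2:6]>>O[CH:7]=[CH2:8].N#[C:5][NH2:6]`. The bond N6-C5 forms. The bond C8-C5 breaks, and so does C7-N6. The bond C7-C8 rises to a double bond. The amino group thus moves from one end of the chain to the other, and the reacting atoms N6, C7, C8 and C5 form a ring of four atoms at the transition state.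

From the structures the forecaster reasoned that the hydroxyl group on C7 should decide the sequence. A lone pair of the oxygen could feed into C7 as the amino group leaves, so the cleavage of C7-N6 was expected to be the cheaper part and to run ahead of C8-C5. The forecaster thought that C8-C5 would let go only once the freed nitrogen had bonded to the cyano carbon. It reasoned that the path would therefore fall into two stages, one of nitrogen transfer and a second in which the enol detaches. The forecaster argued that the costs of the small ring and of the deformed cyano group would pile up ahead of that second stage, so the transition state should be late. The barrier was expected to be high for a four-centre shift, with the hydroxyl group expected to relieve it only in part.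

Following the path needs two conventions. For the energies, the level is B3LYP-D3(BJ)/def2-SVP in the gas phase and the energies are given in electronic energy, unless something else is named; a barrier is counted from the minimum at the reactant end of the path. For the bonds, by bond order is meant the Wiberg bond order in the IAO basis, by charge the IAO charge.

What do the three sigma bonds of the ring look like at the top of the climb? The calculation finds that at 50% of the stretch of the path in which the bonds change the electronic energy at B3LYP-D3(BJ)/def2-SVP in the gas phase is 72.4 kcal/mol above the minimum at the reactant end of the path, with N6-C5 at 1.52 Å (bond order 0.82), C8-C5 at 1.64 Å (0.76), C7-N6 at 2.04 Å (0.44). This point is the saddle point itself: the transition state comes at 50% of the stretch of the path in which the bonds change. On its position, the blind forecast that the transition state would be late does not hold: judged by how far the bond changes have come, the transition state is central.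

The next thing to look at is the sequence of the two cleavages. C7-N6 is half changed at 47% of the stretch of the path in which the bonds change, whereas C8-C5 is half changed at 68% of that stretch. The blind forecast that C7-N6 would change before C8-C5 along the path holds: along the path C7-N6 changes before C8-C5. The new bond can be set against the carbon-carbon cleavage in the same way: along the path N6-C5 changes before C8-C5. As to the number of stages, the blind forecast that the path would run in two stages does not hold: along the path the bonds change in one stage.

Where do the atoms stand once the two fragments are about to part? Near the product end, at 98% of the stretch of the path in which the bonds change the electronic energy at B3LYP-D3(BJ)/def2-SVP in the gas phase is 41.4 kcal/mol above the minimum at the reactant end of the path, with N6-C5 at 1.36 Å (bond order 1.16), C8-C5 at 2.30 Å (0.10), C7-N6 at 2.57 Å (0.02).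

There remains the height of the climb. The path has a 72.4 kcal/mol barrier in electronic energy above the minimum at the reactant end of the path at B3LYP-D3(BJ)/def2-SVP in the gas phase. A single-point energy on the same geometries yields a 79.5 kcal/mol barrier in electronic energy above the minimum at the reactant end of the path at ωB97M-V/def2-TZVP//B3LYP-D3(BJ)/def2-SVP in the gas phase. For the height, the blind forecast of 50.0 kcal/mol for the barrier in electronic energy above the minimum at the reactant end of the path at B3LYP-D3(BJ)/def2-SVP in the gas phase lies 22.4 kcal/mol under the calculated value.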